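Notes to self, one swap in a cycloaddition. Drawn for the acetyl member: `CC(=O)/[CH:9]=[N+:2](/C)[O-:6].C[C:3](C)=[CH:5]C(F)(F)F>>CC(=O)[C@@H:9]1[N:2](C)[O:6][C@H:5](C(F)(F)F)[C:3]1(C)C`. The dipole `CC(=O)/[CH:9]=[N+:2](/C)[O-:6]` has an acetyl group on C9, and the ethyl member's dipole `CC/[CH:9]=[N+:2](/C)[O-:6]` has an ethyl group on that same atom. The alkene `C[C:3](C)=[CH:5]C(F)(F)F` is common to both, with two methyl groups on C3 and the trifluoromethyl group on C5. Two bonds form: C9-C3 and O6-C5. C9-N2 and C3-C5 each drop to a single bond, and a ring of five atoms closes. The varied group therefore sits directly on an atom that gains a bond.

The forecaster reasoned that C3 would be the electron-rich end of the alkene, which is probably mistaken, as the methyl and trifluoromethyl groups polarise the π bond towards C5. It thought an acetyl group conjugated with the dipole would lower the vacant orbital and concentrate electrophilic character at C9. The forecaster expected an ethyl group to leave the dipole less electrophilic. It reasoned that twisting the conjugated group would take back part of the electronic gain. The forecaster concluded that the acetyl member would have the lower barrier and put a size on the gap.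

Energies are given in electronic energy at ωB97M-V/def2-TZVP//B3LYP-D3(BJ)/def2-SVP in the gas phase and a barrier is counted from the separated molecules, unless something else is named. As to which member comes out below the other, the blind forecast that the acetyl member would have the lower barrier holds: the barrier in electronic energy above the separated molecules at ωB97M-V/def2-TZVP//B3LYP-D3(BJ)/def2-SVP in the gas phase for the acetyl member, 17.9 kcal/mol, is lower than that for the ethyl member, 19.2 kcal/mol. The blind forecast of 2.5 kcal/mol for the gap by which the acetyl member would lie below the other, both barriers taken in electronic energy above the separated molecules at ωB97M-V/def2-TZVP//B3LYP-D3(BJ)/def2-SVP in the gas phase, came out 1.2 kcal/mol too large, which counts as a hit. In the calculation, the barrier in electronic energy above the separated molecules at ωB97M-V/def2-TZVP//B3LYP-D3(BJ)/def2-SVP in the gas phase of the ethyl member lies 1.3 kcal/mol above that of the acetyl member.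

Now the two transition states, bond by bond. The charges are IAO charges and the bond orders are of Wiberg's kind, in the IAO basis, at B3LYP-D3(BJ)/def2-SVP. Bond to look at now: C9-C3, the one on the changed atom. The optimised structures have C9-C3 at 2.19 Å at the transition state of the acetyl member, beside C9-C3 at 2.16 Å at the transition state of the ethyl member. Then the oxygen side: O6-C5 at the transition state of the ethyl member, 2.08 Å, is longer than that bond at the transition state of the acetyl member, 2.03 Å. On how evenly the new bonds come along, at the transition state of the acetyl member, C9-C3 and O6-C5 are about equally far along. The transition state is central in both members.

Charges next, atom by atom, beginning where the group sits. At the changed carbon, the charge on C9 at the transition state of the ethyl member, -0.03 e, is more positive than that at the transition state of the acetyl member, -0.10 e. Over at the oxygen, the charge on O6 at the transition state of the ethyl member, -0.41 e, is more negative than that at the transition state of the acetyl member, -0.38 e. On the alkene, the calculation has 0.02 e on C3 at the transition state of the acetyl member, beside 0.00 e on C3 at the transition state of the ethyl member. At the other alkene carbon, the charge on C5 at the transition state of the acetyl member, -0.14 e, and that at the transition state of the ethyl member, -0.15 e, are about the same.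

Then where the step ends, with the ring closed. The reaction energy in electronic energy between the separate, relaxed molecules of the two sides at ωB97M-V/def2-TZVP//B3LYP-D3(BJ)/def2-SVP in the gas phase for the acetyl member, -29.1 kcal/mol, is lower than that for the ethyl member, -26.1 kcal/mol.

One check remains, on the energies from the geometry's own method. The barrier in electronic energy above the separated molecules at B3LYP-D3(BJ)/def2-SVP in the gas phase for the acetyl member, 11.7 kcal/mol, and that for the ethyl member, 12.3 kcal/mol, are about the same.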